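Question: how far along its path does the saddle point of this step lie, and where does that stand among the steps of its class?

At the reactant end of the path no bond has started to change, and the atoms stand as the two molecules are drawn: `[CH:2]#[N+:6][CH2-:7].N#C[C:4]1=[CH:1]CCC1>>N#C[C@@:4]12CCC[C@@H:1]1[CH:2]=[N:6][CH2:7]2`. As drawn, from left to right, this step is a 1,3-dipolar cycloaddition of a nitrile ylide to an alkene.

One molecule, `[CH:2]#[N+:6][CH2-:7]`, is a chain of three heavy atoms. At one end stands C2, a carbon with one hydrogen, joined by a triple bond to N6. N6 is the central atom and bears a formal positive charge. At the other end stands C7, a methylene carbon with a formal negative charge, joined to N6 by a single bond.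

The other molecule, `N#C[C:4]1=[CH:1]CCC1`, is a five-membered carbocycle with one double bond in the ring. That double bond joins C4 and C1. C4 carries the cyano group and no hydrogen, and C1 carries one hydrogen. Three methylene groups complete the ring and link C1 back to C4.

Two bonds form in this step. C2-C1 forms between the ylide carbon that bears one hydrogen and the alkene carbon that bears one hydrogen. C7-C4 forms between the methylene end of the ylide and the alkene carbon that bears the cyano group. C1-C4 drops to a single bond. No drawn bond breaks.

The product, `N#C[C@@:4]12CCC[C@@H:1]1[CH:2]=[N:6][CH2:7]2`, is bicyclic: two five-membered rings share one bond, and that shared bond is C1-C4. The ring with the nitrogen runs through C4, C1, C2, N6 and C7, so it holds every heavy atom of the ylide chain and both alkene carbons. The carbocycle of the alkene stays in place as the second ring. In the product C2 keeps its hydrogen and is doubly bonded to N6, C7 is a methylene group bonded to N6 and C4, and N6 and C7 carry no formal charge. C1 bears its hydrogen, a ring methylene, C2 and C4. C4 bears the cyano group, a ring methylene, C1 and C7. Both C1 and C4 are drawn as stereocentres.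

Counted from the complex of the two partners, the energies are electronic, at B3LYP-D3(BJ)/def2-SVP in the gas phase; how far a bond has come is measured by the share made of its change in Wiberg bond order from end to end of the path. 7.0 kcal/mol up to the saddle point, -61.5 kcal/mol from end to end of the path. The saddle point in numbers: C2-C1 2.28 Å (bond order 0.30) and C7-C4 2.63 Å (bond order 0.18). On the mean the two forming bonds have come 23% of their way at the saddle point; the 166 steps of its class computed alike show a median of 23%, eight of ten between 17% and 27%: this step lies inside that span. Up to a reaction energy of -61.9 kcal/mol, their median, these steps make up the more downhill half, with saddle points at a median of 22%; the other half at 24%: in this class the bonds have come less far at the saddle points of the more downhill steps; this step is of the less downhill half. Its class beside two others computed alike, in the order of their median reaction energies; each gives that median and the median of how far the bonds have come at the saddle points: this step's class, 166 steps: -61.9 kcal/mol, 23%; a loss of carbon dioxide from a beta-lactone ([2+2] cycloreversion to an alkene), 142 steps: -14.7 kcal/mol, 59%; a [2+2] cycloreversion of a beta-lactam to an alkene and an isocyanate, 34 steps: +13.8 kcal/mol, 66%. For steps of this kind the more reliable ωB97M-V/def2-TZVP puts the reaction energy about 8 kcal/mol lower than B3LYP-D3(BJ)/def2-SVP does, which would make it about -70 kcal/mol for this step. At ωB97M-V/def2-TZVP the median reaction energy for this step's class would be about -70 kcal/mol in place of -61.9 kcal/mol.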